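`C[C:7](C#N)=[N+:8]=[N-:1].C/[N:6]=[CH:4]/CC(F)F`

Two bonds have to be made, C7-C4 and N1-N6, and no bond has to break outright. The reaction as drawn is `C[C:7](C#N)=[N+:8]=[N-:1].C/[N:6]=[CH:4]/CC(F)F>>C[C@:7]1(C#N)[N:8]=[N:1][N:6](C)[C@@H:4]1CC(F)F`. C7 is the carbon of the diazo unit: it carries a methyl group and the cyano group and stands double-bonded to N8, which bears the formal positive charge, while N1 at the end of the unit bears the formal negative charge. In the imine, C4 is double-bonded to N6; C4 carries one hydrogen and a difluoroethyl chain, and N6 carries a methyl group. C7-N8 drops to a single bond, and so does C4-N6. In the product N1 is bonded to N6 and C7 to C4, so C7, N8, N1, N6 and C4 close a ring of five atoms, and C7 and C4 each hold four different groups. The step drawn here, read from left to right, is a 1,3-dipolar cycloaddition of a diazo compound to an imine.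

Two conventions carry everything below. The level is B3LYP-D3(BJ)/def2-SVP in the gas phase, the energies are given in electronic energy and a barrier is counted from the complex of the two partners, unless something else is named. Bond orders are Wiberg bond orders in the IAO basis. The path runs in one stage.

Where on the way to the ring of C7, N8, N1, N6 and C4 does the transition state lie? 41% of the stretch of the path in which the bonds change lies before the transition state.

And how far have C7-C4 and N1-N6 come in bond order at that transition state? At the transition state the two forming bonds stand, on average, at 40% of their change in bond order; under 40% counts as early and over 60% as late, so it is central; the per cent of the stretch measures something else, the place on the way.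

How high does the transition state stand above the complex of the diazo compound and the imine? The calculation gives a barrier that comes to 25.5 kcal/mol above the complex of the two partners, in electronic energy at B3LYP-D3(BJ)/def2-SVP in the gas phase. Beside it stands a barrier that comes to 26.7 kcal/mol above the complex of the two partners, in electronic energy at ωB97M-V/def2-TZVP//B3LYP-D3(BJ)/def2-SVP in the gas phase.

The bonds to look at along the path are C7-C4 and N1-N6. What lengths and bond orders do C7-C4 and N1-N6 have at the middle of the stretch in which the bonds change? 50% into the stretch of the path in which the bonds change, the electronic energy at B3LYP-D3(BJ)/def2-SVP in the gas phase stands at 24.0 kcal/mol above the complex of the two partners; C7-C4 is 1.97 Å long (bond order 0.60), N1-N6 is 1.98 Å long (0.52).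

What lengths and bond orders do C7-C4 and N1-N6 reach at the close of that stretch? 98% into that stretch the energy stands at -4.2 kcal/mol; C7-C4 is 1.56 Å long (bond order 0.95), N1-N6 is 1.41 Å long (1.06).

The path goes on beyond the point at 98% of that stretch: the energy there is still 6.0 kcal/mol above the minimum at the product end of the path. The calculation finds a -10.2 kcal/mol reaction energy between the minima at the two ends of the path, in electronic energy at B3LYP-D3(BJ)/def2-SVP in the gas phase.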